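`N#C/[CH:1]=[CH:6]/[CH:2]=[CH2:3].O=[N+]([O-])[CH:8]=[CH2:4]`

The two reactions share the alkene `[CH2:4]=[CH:8][N+](=O)[O-]`, whose nitro group sits on C8, and a four-carbon diene chain running C1, C6, C2, C3. The single change is the group on C1: a cyano group in `[CH2:3]=[CH:2]/[CH:6]=[CH:1]/C#N`, a methyl group in `[CH2:3]=[CH:2]/[CH:6]=[CH:1]/C`. C1 is itself a reacting atom. The new bond C1-C8 forms there, which places the varied group beside the nitro-bearing carbon in the product ring, and C3-C4 forms at the unsubstituted end of the chain. For the cyano member the whole change reads `N#C/[CH:1]=[CH:6]/[CH:2]=[CH2:3].O=[N+]([O-])[CH:8]=[CH2:4]>>N#C[C@@H:1]1[CH:6]=[CH:2][CH2:3][CH2:4][C@H:8]1[N+](=O)[O-]`. In each case the reacting atoms form a ring of six atoms at the transition state, on the exo path.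

The forecaster reasoned that the nitro group leaves the alkene poor in electrons, so that the barrier would depend on the electron density offered by the diene. It reasoned that a methyl group on C1 would act as a weak donor and bring the filled frontier orbital of the diene closer to the empty orbital of the alkene. The cyano group was expected to pull density out of the diene and to widen that orbital gap. The forecaster thought that part of the conjugation between nitrile and diene would be given up as the bond at C1 forms. The methyl member was therefore expected to react over the lower barrier.

On conventions, what follows is electronic energy at ωB97M-V/def2-TZVP on geometries from B3LYP-D3(BJ)/def2-SVP in the gas phase wherever nothing else is named, with each barrier counted from the separated molecules. The blind forecast that the methyl member would have the lower barrier holds: the barrier in electronic energy above the separated molecules at ωB97M-V/def2-TZVP//B3LYP-D3(BJ)/def2-SVP in the gas phase for the methyl member, 13.6 kcal/mol, is lower than that for the cyano member, 18.0 kcal/mol. As to the size of the difference, the blind forecast of 5.0 kcal/mol for the gap by which the methyl member would lie below the other, both barriers taken in electronic energy above the separated molecules at ωB97M-V/def2-TZVP//B3LYP-D3(BJ)/def2-SVP in the gas phase, came out 0.6 kcal/mol too large, which counts as a hit. Put from one member to the other, the barrier in electronic energy above the separated molecules at ωB97M-V/def2-TZVP//B3LYP-D3(BJ)/def2-SVP in the gas phase of the cyano member lies 4.4 kcal/mol above that of the methyl member.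

The transition states come next, and charges are IAO charges and bond orders are Wiberg bond orders in the IAO basis, at B3LYP-D3(BJ)/def2-SVP. The bond at the substituted carbon is the one to ask about at the outset: C1-C8 at the transition state of the methyl member, 2.56 Å, is longer than that bond at the transition state of the cyano member, 2.48 Å. Within each structure, at the transition state of the cyano member, C1-C8 is less advanced than C3-C4, and at the transition state of the methyl member, C3-C4 is further along than C1-C8. At the substituted carbon itself, the charge on C1 at the transition state of the cyano member, -0.16 e, is more negative than that at the transition state of the methyl member, -0.06 e. At the other end of the chain, the two members are about the same in the C3-C4 distance and the charge on C4, all at the transition state. On the position along the path, the transition state is early in both members. At the end of the step, the reaction energy in electronic energy between the separate, relaxed molecules of the two sides at ωB97M-V/def2-TZVP//B3LYP-D3(BJ)/def2-SVP in the gas phase for the cyano member, -45.9 kcal/mol, is higher than that for the methyl member, -50.2 kcal/mol. Which C1-C8 distance goes with which barrier?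

In this pair the lower barrier in electronic energy above the separated molecules at ωB97M-V/def2-TZVP//B3LYP-D3(BJ)/def2-SVP in the gas phase goes with the longer C1-C8 distance at the transition state.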